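Start with the groups, straight off the drawing of `C[B:5](C)[CH2:2]/[CH:4]=[CH:8]\Cc1ccccc1`. Boron B5 carries two methyl groups and one carbon chain, and that chain begins at the methylene carbon C2. C2 is joined to C4, a carbon with one hydrogen, and C4 is double-bonded to C8, which also has one hydrogen. The other substituent on C8 is a benzyl group: a methylene carbon and then a phenyl ring. The double bond is drawn Z, with the methylene C2 and the benzyl group on the same side. Boron is three-coordinate as drawn, and the molecule is neutral, with no formal charges anywhere.

The whole step with its labels: `C[B:5](C)[CH2:2]/[CH:4]=[CH:8]\Cc1ccccc1>>C[B:5](C)[C@H:8](Cc1ccccc1)[CH:4]=[CH2:2]`. The step drawn here, read from left to right, is a 1,3-borotropic shift of an allylboron compound.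

Four bonds change, and all of them lie among B5, C2, C4 and C8. One bond forms and one breaks: B5-C8 forms, which attaches boron to the other end of the three-carbon unit, and B5-C2 breaks, which takes boron off the methylene carbon. Inside that unit the double bond changes place: C2-C4 rises to a double bond and C4-C8 drops to a single bond. No other connection changes. The two methyl groups stay on B5, the benzyl group stays on C8, and each of the three carbons keeps the hydrogens it had. The phenyl ring has no bond on the list of changes.

In the product, `[CH2:2]=[CH:4][C@@H:8](Cc1ccccc1)[B:5](C)C`, C8 now bears boron, hydrogen, the benzyl group and C4. That makes C8 a stereocentre, drawn with one defined configuration. C2 is now the methylene end of a terminal vinyl group, and boron stays three-coordinate.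

Counted from the reactant at its lowest located minimum; in this class one molecule passes through the saddle point; all at B3LYP-D3(BJ)/def2-SVP, geometries and harmonic frequencies too, as an ideal gas at 298.15 K and 1 atm. Added here are the changes in zero-point energy and thermal enthalpy and the entropy term, which is minus the temperature times the change in entropy. In electronic energy 19.1 kcal/mol, in free energy 20.2 kcal/mol: this reaction's correction comes to +1.1 kcal/mol. By itself the entropy term is +0.9 kcal/mol: on one molecule's way to the saddle point, translation and nearly all rotation stay as they were. Over 131 counted reactions of the class: a median of +2.8 kcal/mol, +1.4 kcal/mol to +4.1 kcal/mol for four in five; here it lies under that range. What to try on a further reaction of the class: add 2.8 kcal/mol, allow a margin of 1.4 kcal/mol; at least four cases in five stayed inside that. For this reaction the sum is 21.9 kcal/mol, the computed barrier 20.2 kcal/mol: a gap of 1.7 kcal/mol, outside the margin.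

How often such an estimate holds was counted on some computed cases of the class; for further cases it may hold less often.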